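`[CH:1]#[CH:2].COc1ccc([S:6][OH:3])cc1>>COc1ccc([S@:6]([CH:2]=[CH2:1])=[O:3])cc1`

`[CH:1]#[CH:2].COC(=O)c1ccc([S:6][OH:3])cc1>>COC(=O)c1ccc([S@:6]([CH:2]=[CH2:1])=[O:3])cc1`

The two reactions shown share their class: either one, taken from left to right as drawn, is a syn addition of a sulfenic acid to an alkyne over five centres, giving the vinyl sulfoxide.

Same in both: the left-hand side holds the alkyne, C1 triple-bonded to C2, each carbon with one hydrogen of its own, and a sulfenic acid in which S6 carries an aryl ring and O3, and O3 carries H3. The right-hand side is one molecule, the vinyl sulfoxide. For both members, C1-H3 forms, C2-S6 forms and O3-H3 breaks. On the right-hand side, C1 is a methylene end carrying the former H3, and C2 is bonded to S6. The triple bond C1-C2 of the left-hand side is drawn as a double bond on the right-hand side. O3 has lost its hydrogen there, and the sulfur-oxygen bond, drawn single on the left-hand side, is drawn double.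

One group differs. The 4-methoxyphenyl member has a methoxy group on the aryl ring, and the 4-(methoxycarbonyl)phenyl member has a methyl ester group in that place. On each side of each reaction, this group stands para to S6, on the ring carbon opposite the one bonded to S6. It is further off from the atoms whose bonds change: the ring stands between it and S6.

The four numbers rest on the structures optimised in the gas phase; both reaction energies are defined alike: the difference between the separate, relaxed molecules of the two sides, with the left-hand side subtracted; only the medium changes; the reaction energies stay electronic and at B3LYP-D3(BJ)/def2-SVP; lower means further towards the negative; at 1.0 kcal/mol or less apart, two reaction energies are too close to call.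

The 4-methoxyphenyl member has a reaction energy of -27.4 kcal/mol in the gas phase, the 4-(methoxycarbonyl)phenyl member one of -25.2 kcal/mol; the 4-methoxyphenyl member's reaction energy is the lower of the two, by 2.2 kcal/mol.

In a conductor-like polarizable continuum model of toluene, -26.5 kcal/mol is computed as the reaction energy of the 4-methoxyphenyl member, -23.9 kcal/mol as that of the 4-(methoxycarbonyl)phenyl member; the difference comes to 2.6 kcal/mol, and the lower value belongs to the 4-methoxyphenyl member.

On paper, the 4-(methoxycarbonyl)phenyl member's reaction forwards and the 4-methoxyphenyl member's backwards add up to an exchange, whose energy is the 4-(methoxycarbonyl)phenyl member's reaction energy less the 4-methoxyphenyl member's.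

Putting the conductor-like model of toluene in place of the gas phase shifts the 4-methoxyphenyl member's reaction energy by +0.9 kcal/mol and the 4-(methoxycarbonyl)phenyl member's by +1.3 kcal/mol; with its sign, the difference is +2.2 kcal/mol before and +2.6 kcal/mol after the change, 0.4 kcal/mol apart.

Within the class (217 counted pairs from 172 reactions), one reaction energy shifts by 0.5 kcal/mol and a pair's difference by 0.3 kcal/mol (median sizes); in eight pairs out of ten the difference changes by 0.5 kcal/mol at most; of 144 pairs with a lower member in the gas phase, that member is still the lower in the conductor-like model of toluene in 137, the other one in none, and the call is too close in 7; this pair was itself counted.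

Given a further pair from this class, the difference in the gas phase serves as the estimate in the conductor-like model of toluene, to within 0.5 kcal/mol eight times out of ten; the lower member stays the lower in 137 of 144 pairs that can be ranked; one reaction energy alone shifts by 0.5 kcal/mol in the median, more than the 0.3 kcal/mol of a difference but short of double; the 0.5 kcal/mol reflects how the differences scatter, not how accurate the continuum model is.

For this pair the rule is off by 0.4 kcal/mol, a miss within the 0.5 kcal/mol that covers eight pairs in ten; the 4-methoxyphenyl member stays the lower member, in the gas phase and in the conductor-like model of toluene.

How often such an estimate holds was counted on some computed cases of the class; for further cases it may hold less often.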